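Let us put the step on the board and read it slowly: `FC(F)(F)c1cccc([SiH2:9][CH2:6][C:3]#[N:1])c1>>FC(F)(F)c1cccc([SiH2:9][N:1]=[C:3]=[CH2:6])c1`.

The forecaster thought at once of a single unimolecular rearrangement with nothing leaving. The step drawn here, read from left to right, is a 1,3 shift of silicon from carbon to nitrogen in alpha-silyl nitriles.

Let us read what the drawing holds. On the left, Si9 carries two hydrogens and a benzene ring, and that ring bears a trifluoromethyl group meta to silicon. The fourth bond at Si9 goes to the methylene carbon C6. C6 is joined to C3 of the cyano group, and C3 is triple-bonded to N1. On the right, Si9 keeps its ring and its two hydrogens but is bonded to N1, and the chain N1, C3, C6 is a run of two double bonds ending in a terminal methylene. The ring, the trifluoromethyl group and the hydrogens on silicon stand alike on both sides of the arrow. Silicon starts on C6 and ends on N1, with C3 between them. Si9-N1 forms and Si9-C6 breaks. Along the chain, C3-N1 drops to a double bond and C6-C3 rises to a double bond.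

The forecaster pictured Si9, C6, C3 and N1 closing into one cyclic arrangement on the way across. The forecaster reasoned that silicon could expand its coordination and bridge two atoms at once. Silicon should then sit roughly equidistant in bonding terms from C6 and N1. The forecaster expected both bonds to be stretched at that point with neither one gone. The forecaster reasoned that the cyclic arrangement would cost a considerable penalty at silicon. It expected the pi bond of the cyano group to give way down to an in-plane component, and that would add to the bill. The forecaster argued that the trifluoromethyl group would make silicon more electrophilic. That should help silicon accept the nitrogen lone pair and should trim the barrier a little. The forecaster concluded with a figure for the barrier, a length for each of the two bonds and a nearly symmetric bridge. The saddle point should then lie centrally between reactant and product.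

Let us go to the calculation and ask three things in turn: where silicon sits at the saddle point, how far the bonds have come, and how high the climb is. We start with the bond that breaks. In the optimised structures we have Si9-C6 measuring 1.92 Å at the reactant end of the path and Si9-C6 measuring 2.39 Å at the transition state. The forecast of 2.20 Å for Si9-C6 proved 0.19 Å too short.

We turn to nitrogen and read the path backwards from Si9-N1 measuring 1.76 Å at the product end of the path to Si9-N1 measuring 2.23 Å at the transition state. For this bond, the forecast of 2.02 Å for Si9-N1 proved 0.21 Å too short.

How far have the bonds come at the saddle point? For that question, bond orders are Wiberg bond orders in the IAO basis and charges are IAO charges, at B3LYP-D3(BJ)/def2-SVP. Around silicon the calculation finds an Si9-C6 bond order of 0.26 at the transition state and an Si9-N1 bond order of 0.24. Along the chain there stand a C6-C3 bond order of 1.30 and a C3-N1 bond order of 2.34. Charges come next, atom by atom. On silicon we have a charge of 0.81 e on Si9 at the reactant end of the path and then a charge of 0.96 e on Si9 at the transition state. The methylene carbon shows a charge of -0.55 e on C6 at the reactant end of the path and then a charge of -0.54 e on C6 at the transition state. The nitrogen end shows a charge of -0.24 e on N1 at the reactant end of the path and then a charge of -0.35 e on N1 at the transition state.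

Now the progress of the two bonds at silicon. Si9-C6 has covered 72% of the way to its product bond order, and Si9-N1 has covered 27% of the way to its product bond order. Si9-C6 is further along than Si9-N1 at the transition state. The two forming and breaking bonds have made 49% of their change in bond order on average at the transition state, and the calculation assigns a synchronicity of 0.54 at the transition state. The path has a single stage. The blind forecast that the transition state would be central holds: the saddle point is central.

That leaves the energy. Unless something else is named, barriers are counted from the minimum at the reactant end of the path and given in free energy (low modes after Grimme, 1 atm), in the gas phase, at ωB97M-V/def2-TZVP//B3LYP-D3(BJ)/def2-SVP. For the step as drawn, the calculation gives a reaction energy of 8.0 kcal/mol at ωB97M-V/def2-TZVP//B3LYP-D3(BJ)/def2-SVP in the gas phase, in free energy (low modes after Grimme, 1 atm), between the minima at the two ends of the path.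

What does a continuum medium do to the climb? The barrier, counted from the reactant at its lowest located minimum, rises by 1.1 kcal/mol on the way from the gas phase into the SMD (solvation model based on density) continuum model of toluene, at B3LYP-D3(BJ)/def2-SVP, in electronic energy. The barrier, counted from the reactant at its lowest located minimum, rises by 2.2 kcal/mol on the way from the gas phase into the SMD (solvation model based on density) continuum model of acetonitrile, at B3LYP-D3(BJ)/def2-SVP, in electronic energy.

We come back to the height of the climb, level by level. On the geometries optimised at B3LYP-D3(BJ)/def2-SVP, the saddle point's and those of the minima on both sides, the barrier in free energy (low modes after Grimme, 1 atm) above the minimum at the reactant end of the path in the gas phase comes to 52.4 kcal/mol at B3LYP-D3(BJ)/def2-SVP, 49.9 kcal/mol at B3LYP-D3(BJ)/def2-TZVP, 51.0 kcal/mol at M06-2X/6-311+G(d,p), 54.6 kcal/mol at ωB97X-D/def2-SVP and 49.4 kcal/mol at ωB97M-V/def2-TZVP. The blind forecast of 36.0 kcal/mol for the barrier in free energy (low modes after Grimme, 1 atm) above the minimum at the reactant end of the path at ωB97M-V/def2-TZVP//B3LYP-D3(BJ)/def2-SVP in the gas phase proved 13.4 kcal/mol too low.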